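Notes to self, two drawings to keep next to each other: `O=[CH:6][NH:3]CC[C:1]#[CH:4]>>O=[CH:6]/[CH:4]=[C:1]1/CC[NH:3]1` is the first reaction and `C/[C:9](N)=[C:11](/C)[NH:10][CH2:2]O>>C[C@@H:9](N)/[C:11](C)=[NH+:10]/[CH-:2]O` is the second reaction.

Turning to the first reaction, what goes in is a formamide with an alkyne at the end of its chain. With its labels it is `O=[CH:6][NH:3]CC[C:1]#[CH:4]`. The formyl carbon C6 carries the oxygen and one hydrogen and is bonded to N3, and N3 has a hydrogen of its own. From N3 a chain of two methylene groups runs out to the alkyne, with C1 as the inner alkyne carbon and C4 as the terminal one. The bonds to hydrogen sit on C6, N3, C4 and the two methylene groups.

The right-hand side is `O=[CH:6]/[CH:4]=[C:1]1/CC[NH:3]1`. Here N3 is bonded to C1, and a four-membered ring closes: N3, C1 and the two methylene carbons. C4 stands outside the ring, double-bonded to C1, and carries the formyl group. What changes? C6-C4 forms, N3-C1 forms, C6-N3 breaks, and C1-C4 drops to a double bond. So two bonds form and one breaks, and the formyl group has walked from the nitrogen to the terminal alkyne carbon while the nitrogen has picked up the inner alkyne carbon. At the transition state the reacting atoms form a ring of four atoms: C6, N3, C1 and C4. The hydrogens stay put in the drawing: C6 takes its hydrogen along, C4 keeps its own, and N3 keeps its own. The methylene groups appear in none of the changes; they end up as ring members. At the end there is an aldehyde where the amide stood, a ring where the open chain stood, and a carbon-carbon double bond where the triple bond stood.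

All barriers here stand at ωB97M-V/def2-TZVP on geometries from B3LYP-D3(BJ)/def2-SVP in the gas phase; each barrier is counted from the minimum at the reactant end of the path. A frequency calculation at B3LYP-D3(BJ)/def2-SVP gives the zero-point and thermal terms; the temperature is 298.15 K. The first reaction's barrier in kcal/mol: electronic energy 75.2; with zero-point energy 74.4; enthalpy 73.3; free energy (harmonic, 1 atm) 76.4; free energy (low modes after Grimme, 1 M) 75.8.

The second reaction starts from a different sort of chain, with no ring anywhere: `C/[C:9](N)=[C:11](/C)[NH:10][CH2:2]O`. Its centre is the double bond between C9 and C11. C9 carries a methyl group and an amino group; C11 carries a methyl group and N10. N10 has one hydrogen and links on to C2, a carbon with a hydroxyl group and two hydrogens, one of them H2. The bonds to hydrogen sit on the two methyl groups, the amino group, N10, C2 and the hydroxyl group.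

On the right stands `C[C@@H:9](N)/[C:11](C)=[NH+:10]/[CH-:2]O`. The former H2 now sits on C9, which has become a stereocentre bearing its methyl group, its amino group, the former H2 and C11. C11 has a double bond to N10, N10 carries a formal plus charge, and C2 carries a formal minus charge, with one hydrogen and the hydroxyl group left on it. Bond by bond: C9-H2 forms, C2-H2 breaks, C11-C9 drops to a single bond, and N10-C11 rises to a double bond. C2 and C9 are the two ends of the chain C2, N10, C11, C9, and the hydrogen crosses from one end to the other. The amino group and the hydroxyl group stay where they are.

Next to the first drawing, some things line up. Each left side is an open chain holding a carbon-carbon multiple bond and a nitrogen with a hydrogen on it, and each right side has that multiple bond reduced by one order. The two part ways in much else. The first reaction has a carbonyl oxygen throughout and ends with a ring and no formal charges. The second reaction has a hydroxyl group, an amino group and two methyl groups, stays an open chain, and ends with a plus and a minus. What travels differs too: a whole formyl group in one, a single hydrogen in the other.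

From electronic energy to free energy, the second reaction's barrier in kcal/mol reads 77.2 (electronic energy), 73.6 (zero-point energy added), 73.0 (enthalpy), 75.0 (free energy, harmonic, 1 atm), 74.5 (free energy, low modes after Grimme, 1 M).

A move of the standard state from 1 atm to 1 M changes neither free-energy barrier: one species goes in and one saddle point comes out in each reaction. Apart from the standard state, the last step moves the first reaction's barrier by -0.6 and the second's by -0.5 kcal/mol: the low modes' treatment after Grimme.

Setting the formyl group's walk beside the hydrogen's walk, in the second reaction a hydrogen is among the atoms whose bonds form or break, in the first reaction none is; both start from one molecule and end as one; the two are paired because their electronic barriers lie within 5.0 kcal/mol, their heavy atoms within three, they share no molecule and are not of one class. In electronic energy the second reaction's barrier is the higher by 2.0 kcal/mol; in free energy (low modes after Grimme, 1 M) the first reaction's is, by 1.3 kcal/mol: the order has turned round. Zero-point energy gives +2.8, the step to enthalpy -0.5, the step to free energy +1.1 and the last step -0.1 kcal/mol to the first reaction's barrier less the second's; a plus raises the first reaction's barrier against the second's. No other step moves the gap as far as zero-point energy does; in 74 of every 100 pairs of this kind (a hydrogen at the changing bonds in one reaction alone; both from one molecule to one) chosen as this one is, computed alike, in which one step leads at all, the same step leads. With zero-point energy the second reaction's barrier changes by -3.6 and the first reaction's by -0.8 kcal/mol: the lower step is the second reaction's.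

C2-H2 sits on the carbon that carries the hydroxyl group and hangs off N10 in the second reaction as drawn. The drawings show seven bonds to hydrogen at the start of the first reaction and twelve at the start of the second. Above 2,500 cm-1 the first reaction has seven modes in the reactant and seven at the saddle point, the second twelve and eleven; in both the first count equals the number of bonds to hydrogen atoms; in the second reaction one bond to hydrogen breaks, C2-H2, and one such mode is missing at the saddle point; in the first reaction none breaks and none is missing. The first reaction's zero-point step has -0.3 from the modes above 2,500 cm-1 and -0.5 kcal/mol from all other modes together, the second's -4.4 and +0.8 kcal/mol: the part of the modes above 2,500 cm-1 is the lower in the second reaction. In this pair, as in 79 of 100 of its kind, the lower zero-point step is that of the reaction with a hydrogen among the atoms whose bonds form or break; here every pair of the kind is counted, whichever step leads, and only the two zero-point steps are compared. In the second reaction one stretch of a bond to hydrogen, a mode above 2,500 cm-1, is there in the reactant and not at the saddle point: that of the bond that breaks; its zero-point energy comes off the barrier; of the gap of 4.1 kcal/mol that the modes above 2,500 cm-1 put between the two zero-point steps, all other modes together close 1.3 kcal/mol again.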